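In `CC(=O)[N-:8][N+:1](C)=[CH2:7]` the methylene carbon C7 is doubly bonded to the positively charged N1, which also bears a methyl group, and N1 is singly bonded to the negatively charged N8, which bears an acetyl group. In `CO[C:5]#[CH:9]` the triple bond joins C5, which bears a methoxy group, to C9, which bears only a hydrogen. The product `CO[C:5]1=[CH:9][N:8](C(C)=O)[N:1](C)[CH2:7]1` is a ring of five atoms. To close it, C7-C5 forms and N8-C9 forms. In the drawn structures C7-N1 drops to a single bond and C5-C9 drops to a double bond. One saddle point separates the two sides, yet its height depends on what is counted. How high is it in each kind of energy, and from which starting point?

For all that comes next, the level is ωB97M-V/def2-TZVP//B3LYP-D3(BJ)/def2-SVP in the gas phase and the energies are given in electronic energy, unless something else is named; a barrier is counted from the separated molecules. On that convention the calculation finds a barrier in electronic energy above the separated molecules at ωB97M-V/def2-TZVP//B3LYP-D3(BJ)/def2-SVP in the gas phase that comes to 13.1 kcal/mol.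

What does the kind of energy do to this number? With the vibrational ground level included, the saddle point shows a barrier in electronic energy with zero-point energy above the separated molecules at ωB97M-V/def2-TZVP//B3LYP-D3(BJ)/def2-SVP in the gas phase that comes to 13.9 kcal/mol. The enthalpy of activation is the difference in enthalpy between the transition state and the chosen starting point, that is, the electronic energy difference together with the zero-point and thermal contributions. Here the step has a barrier in enthalpy above the separated molecules at ωB97M-V/def2-TZVP//B3LYP-D3(BJ)/def2-SVP in the gas phase that comes to 13.5 kcal/mol. The free energy comes next, and the computed value is a barrier in free energy (harmonic, 1 atm) above the separated molecules at ωB97M-V/def2-TZVP//B3LYP-D3(BJ)/def2-SVP in the gas phase that comes to 26.3 kcal/mol. Low-frequency vibrations can be handled in another way, which leads to a barrier in free energy (low modes after Grimme, 1 atm) above the separated molecules at ωB97M-V/def2-TZVP//B3LYP-D3(BJ)/def2-SVP in the gas phase that comes to 26.7 kcal/mol. The standard state is a further choice, and with the same handling of the low modes the result is a barrier in free energy (low modes after Grimme, 1 M) above the separated molecules at ωB97M-V/def2-TZVP//B3LYP-D3(BJ)/def2-SVP in the gas phase that comes to 24.8 kcal/mol.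

From where is the count taken? Two reacting molecules offer a second starting point. Taken from there, the same saddle point corresponds to a barrier in electronic energy above the complex of the two partners at ωB97M-V/def2-TZVP//B3LYP-D3(BJ)/def2-SVP in the gas phase that comes to 14.2 kcal/mol. In free energy the complex as zero yields a barrier in free energy (low modes after Grimme, 1 atm) above the complex of the two partners at ωB97M-V/def2-TZVP//B3LYP-D3(BJ)/def2-SVP in the gas phase that comes to 16.4 kcal/mol. How wide is the gap between the two zeros at the level of the geometries? There, counted from the complex of the two partners the barrier in electronic energy at B3LYP-D3(BJ)/def2-SVP in the gas phase is 2.5 kcal/mol higher than counted from the separated molecules. The depth of the complex is no sharp number here: in a double-zeta basis close partners borrow each other's basis functions, and that lowers both the complex and the transition state by a few kcal/mol against the separated molecules.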